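I have this step, `CO[C:1]1=[CH:2][C:7](=O)[C@@H:9]1C1OCCO1>>CO/[C:1]([CH:2]=[C:7]=O)=[CH:9]/C1OCCO1`: what does it take to get from the ring to the open chain, and how high is the climb?

Let us begin with the bonds, read off the labels. C7-C9 breaks. C7-C2 rises to a double bond, C1-C9 rises to a double bond, and C2-C1 drops to a single bond. No new bond forms between atoms that were apart: the one link that goes is C7-C9, and the other three stay in place as links and change their order.

Now look at what carries those labels. The reactant `CO[C:1]1=[CH:2][C:7](=O)[C@@H:9]1C1OCCO1` holds a four-membered ring of carbon atoms. Its ring atoms are C1, C2, C7 and C9, linked in that order, with C9 joined back to C1. C1 bears the methoxy group and is double-bonded to C2, which carries one hydrogen. C7 bears the carbonyl oxygen. C9 carries one hydrogen and the dioxolane ring, and it is a stereocentre.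

On the other side stands `CO/[C:1]([CH:2]=[C:7]=O)=[CH:9]/C1OCCO1`, an open chain. C1 still bears the methoxy group, and it is now double-bonded to C9, which still carries the dioxolane ring. C2 is double-bonded to C7, and C7 keeps its oxygen, so the chain ends in a carbon with two double bonds.

As drawn, from left to right, this step is an electrocyclic ring opening of a cyclobutenone to a vinylketene.

Three things stay open when we have only the structures. Does the path run in one stage or in several? Where on it does the transition state lie? And how high is the barrier that has to be crossed?

For the energies that come, unless something else is named, an energy here is an electronic energy at B3LYP-D3(BJ)/def2-SVP in the gas phase, and a barrier is counted from the minimum at the reactant end of the path. For the bonds, bond orders are Wiberg bond orders in the IAO basis and charges are IAO charges.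

Seen from end to end, the path has a single stage.

Take C7-C9 as the bond to watch along the path, and read its length and bond order at each place where we stop. The calculation finds that at 4% of the stretch of the path in which the bonds change the electronic energy at B3LYP-D3(BJ)/def2-SVP in the gas phase is 10.5 kcal/mol above the minimum at the reactant end of the path, with C7-C9 at 1.65 Å (bond order 0.83).

Now go on to the saddle point. The transition state lies at 63% of the stretch of the path in which the bonds change. Judged by how far the bond changes have come, the transition state is late.

What does C7-C9 look like there? The path shows that at 63% of the stretch of the path in which the bonds change the electronic energy at B3LYP-D3(BJ)/def2-SVP in the gas phase is 26.5 kcal/mol above the minimum at the reactant end of the path, with C7-C9 at 2.22 Å (bond order 0.34).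

So how high is the barrier? The climb comes out as a 26.5 kcal/mol barrier in electronic energy above the minimum at the reactant end of the path at B3LYP-D3(BJ)/def2-SVP in the gas phase. Beside it stands a 29.5 kcal/mol barrier in electronic energy above the minimum at the reactant end of the path at ωB97M-V/def2-TZVP//B3LYP-D3(BJ)/def2-SVP in the gas phase.

Stay with the same bond on the other side of the top. Next, at 74% of the stretch of the path in which the bonds change the electronic energy at B3LYP-D3(BJ)/def2-SVP in the gas phase is 25.5 kcal/mol above the minimum at the reactant end of the path, with C7-C9 at 2.34 Å (bond order 0.23).

At 74% of that stretch the path is not yet at its end: the energy there lies 19.4 kcal/mol above the minimum at the product end of the path. The calculation gives a 6.1 kcal/mol reaction energy in electronic energy between the minima at the two ends of the path at B3LYP-D3(BJ)/def2-SVP in the gas phase.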